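Which groups sit next to the metal? Here is the step. `[Rh+2:4]<-1<-2<-3<-4([O:1]C(=[O:5])C)(<-[cH]5[cH]4[cH]1[cH]2[cH-]53)<-[n:3]1c([nH]c(=O)c2c1c(CCC)nn2C)-c1nc(C)cc[cH:6]1>>[Rh+2:4]<-1<-2<-3<-4<-5([c:6]6ccc(nc6-c6[nH]c(c7c([n:3]56)c(CCC)nn7C)=O)C)(<-[cH]5[cH-]1[cH]2[cH]3[cH]54)<-[O:1]=C([OH:5])C` At the start Rh4 carries cyclopentadienyl and acetate. Arrows in the drawing mark ligand atoms that lend electrons to the metal, and neighbouring carbons with arrows are held side-on as one unit. The third neighbour is N3, a ring nitrogen of the fused pyrimidinone, which also carries a pyrazole ring with a propyl group and a methyl group. The carbon beside N3 holds a methylpyridine, and C6 of that pyridine carries H6. At the start C6 is within reach of Rh4, a contact that is not drawn. The step is a carbon-hydrogen cleavage at rhodium in which a bound carboxylate takes the hydrogen. As drawn, Rh4-C6 and H6-O5 form, and C6-H6 breaks. The new ring runs through Rh4, N3, C6 and the carbons between them. A neural network potential named OrbMol v2 gave energies and structures. The start is the form with one carboxylate arm free, and the cost of reaching it from the chelate is left out.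

A blind forecast came first, and it saw the drawing, the kind of step and a note on the starting form, and no number. The forecaster took the cationic rhodium with its plain ring as electron-poor and ready to accept the carbon-hydrogen bond. It saw N3 anchoring the substrate and placing C6 against Rh4, with little strain in the ring to come, and it saw O5, the free oxygen of the acetate, waiting as an internal base. With no cost for opening the carboxylate, only the hydrogen shuttle remained, and it judged that a modest climb: the electron-poor pyridine carbon made the hydrogen somewhat more acidic, while the weak donation of that ring and the crowded fused rings and propyl group added slight twisting. For the end it weighed a strong metal-aryl bond against an acetic acid held only moderately by a cationic centre, and it settled on a thermoneutral to mildly downhill step. It placed the saddle point fairly central, with the bond from Rh4 to C6 nearly formed and the hydrogen roughly midway to O5.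

Now the calculation. OrbMol v2 approximates ωB97M-V/def2-TZVPD, and a small network trained at this level on similar steps corrected the electronic energies. The complex carries a single positive charge in all, and the counterion was left out. Barriers count from the starting form, as gas-phase electronic energy. What does the hydrogen transfer cost? You pay a climb of 6.2 kcal/mol to the saddle point. The barrier belongs to a single initial conformer. The forecast of 10.0 kcal/mol for the barrier proved 3.8 kcal/mol too high. And the overall energy? The end lies 16.1 kcal/mol below the start, which leaves a return barrier of 22.3 kcal/mol. The forecast of -3.0 kcal/mol for the end minus the start proved 13.1 kcal/mol too high.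

What happens to the forming bond to carbon? At the outset Rh4-C6 is 2.53 Å, at the top 2.24 Å, at the finish 2.03 Å. On Rh4-C6 at the saddle point the forecaster offered 2.19 Å, which is 0.05 Å too short. And the breaking bond? C6-H6 runs from 1.08 Å at the outset to 1.24 Å at the top. The guess for C6-H6 at the transition state, 1.36 Å, came out 0.12 Å too long. Where does the hydrogen land? H6-O5 runs from 1.45 Å at the top to 0.98 Å at the finish, and at the top the angle C6-H6-O5 comes to 163°. What about the groups that stay on the metal? Rh4-N3 goes from 2.13 Å through 2.11 Å at the top to 2.11 Å, and at the outset Rh4-O1 is 2.03 Å, at the top 2.06 Å, at the finish 2.14 Å. The angle N3-Rh4-C6 is 78° at the top and 79° at the finish, and the angle O1-Rh4-C6 measures 101° at the top. One last caution for you. Electronic energies include no zero-point energy, while a hydrogen moves in this step.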